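A: The forecaster could see the structures, the bonds that change, the level and the medium. It could see no number of the calculation.

B: Then show me what it had in front of it.

A: `C(c1ccc(OC)c(O)c1)N([c:7]1[cH:3][cH:1]c(cc1)OC)Cc1ccccc1.[CH3:5]>>c1(OC)ccc(cc1O)CN([C:7]1[C@@H:3]([CH:1]=C(OC)C=C1)[CH3:5])Cc1ccccc1`

B: What kind of step is that?

A: In kind, the step is an addition of a small carbon radical to a ring carbon of a six-membered aromatic ring.

B: Read the drawing for me. Which atoms matter?

A: C3 is a ring carbon bonded to C7 and to C1. C7 carries the nitrogen. The methyl carbon C5 joins C3, and C3-C5 forms. In the product, C3-C7 and C1-C3 are drawn as single bonds, and C7 is drawn with the unpaired electron.

B: What did the forecaster make of the new bond?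

A: The forecaster reasoned that the new sigma bond would cost the ring its aromatic character. It expected a moderately exothermic step and a fairly early transition state. C3-C5 should therefore be long at the saddle point.

B: And what should shape the barrier?

A: The forecaster thought that spin on C7 beside the nitrogen would give real stabilization. Some of this should be felt at the transition state. It judged that polar effects would be small. It reasoned that dispersion with the large substrate would lower the electronic energy of the transition state. It also reasoned that excluding zero-point energy should put the barrier somewhat below activation energies for methyl addition to simple arenes.

B: Before any energy, what are the terms of the calculation?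

A: Gas-phase electronic energy is meant, measured from the isolated molecules. The origin of energies and coordinates is a neural network potential, OrbMol v2.

B: How high is the climb?

A: The calculation yields a 6.5 kcal/mol barrier. The blind forecast of 7.5 kcal/mol for the barrier ended up 1.0 kcal/mol too high. The barrier is that of a single starting conformer.

B: And the two sides of the step?

A: Between them stands a -20.8 kcal/mol reaction energy, between the isolated, relaxed molecules of the two sides.

B: Now the geometry. What happens to the ring bond toward the nitrogen-bearing carbon?

A: The optimised structures have C3-C7 of length 1.39 Å in the path's first minimum, a C3-C7 distance of 1.42 Å at the saddle and a C3-C7 distance of 1.51 Å at the product end of the path.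

B: And the other ring bond at C3?

A: Here the structures show a C1-C3 length of 1.39 Å at the path's start, a C1-C3 distance of 1.41 Å at the saddle point and a C1-C3 distance of 1.50 Å at the path's end.

B: That leaves the new bond.

A: For that bond, the computed geometries give C3-C5 of length 1.54 Å at the end of the path and a C3-C5 distance of 2.22 Å in the transition structure. The guess of 2.28 Å for C3-C5 came out 0.06 Å too long. The potential approximates ωB97M-V/def2-TZVPD. To match DFT on steps of this kind, the energy of the separated reactants was raised by four tenths of a kcal/mol.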